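Question: bromonitrile oxide can add to the fluorinated cyclohexenone in two orientations; which bonds does each make, and how do the two barriers compare?

Start with the structures as drawn. The dipole `Br[C:9]#[N+:2][O-:5]` is a chain of three reacting atoms: C9 carries the bromine, N2 in the middle has the formal positive charge, and O5 at the other end has the formal negative charge. The alkene partner `O=C1CCC[CH:8]=[C:1]1F` is a ring of six carbon atoms with a ketone in it. Its double bond runs between C8 and C1. C8 carries one hydrogen and is joined to a ring methylene group. C1 carries the fluorine and sits directly next to the carbonyl carbon, so it has no hydrogen at all.

The fork lies in which end of the dipole meets which alkene carbon. On path 2 the bond C9-C1 forms and the bond O5-C8 forms, giving `O=C1CCC[C@H:8]2[O:5][N:2]=[C:9](Br)[C@@:1]12F`, with the oxygen on the carbon that bears the hydrogen. On path 1 the bond C9-C8 forms and the bond O5-C1 forms, giving `O=C1CCC[C@@H:8]2[C:9](Br)=[N:2][O:5][C@:1]12F`, with oxygen and fluorine on one carbon. In both, the reacting atoms make up a ring of five at the transition state, and in both products C1 ends with four substituents other than hydrogen.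

What would one expect from the structures alone? The forecaster reasoned that the carbonyl group would leave the main accepting site of the enone at C8. It argued that the leading interaction should be between the dipole carbon and that position, with the oxygen closing onto the carbon next to the carbonyl group. The forecaster thought that C1, set between fluorine and carbonyl, would offer little room to the carbon that bears bromine, and that the compact oxygen end should go there. It reasoned that fluorine would add positive character at C1 and should make it a partner for oxygen. The forecaster expected that path 1 would have the lower barrier.

For the energies, the level is ωB97M-V/def2-TZVP//B3LYP-D3(BJ)/def2-SVP in the gas phase and the energies are given in electronic energy, unless something else is named; a barrier is counted from the separated molecules. On the two barriers: the blind forecast that path 1 would have the lower barrier does not hold: the barrier in electronic energy above the separated molecules at ωB97M-V/def2-TZVP//B3LYP-D3(BJ)/def2-SVP in the gas phase on path 2, 9.8 kcal/mol, and that on path 1, 9.8 kcal/mol, are about the same. Put as a gap, the barrier in electronic energy above the separated molecules at ωB97M-V/def2-TZVP//B3LYP-D3(BJ)/def2-SVP in the gas phase of path 1 and that of path 2 lie 0.0 kcal/mol apart, which counts as about the same. As a ranking, path 2 and path 1 lie too close to name a winner.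

Next, what sets the two saddle points apart. For what follows, charges are IAO charges and bond orders are Wiberg bond orders in the IAO basis, at B3LYP-D3(BJ)/def2-SVP. As to position along the path, the transition state is early in both paths. On path 2, the two forming bonds have made 26% of their change in bond order on average at the transition state of path 2. On path 1, the two forming bonds have made 21% of their change in bond order on average at the transition state of path 1. How evenly the bond changes proceed is where the paths part: the synchronicity at the transition state of path 1, 0.68, is smaller than that at the transition state of path 2, 0.99.

Now the charges. On the dipole side, the two paths are about the same in the charge on C9 and the charge on O5, all at the transition state. The alkene carbons of path 2 show 0.21 e on C1 at the transition state of path 2 and -0.10 e on C8. Those of path 1 show -0.16 e on C8 at the transition state of path 1 and 0.26 e on C1.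

The products are the next point. For the two isoxazoline rings, the reaction energy in electronic energy between the separate, relaxed molecules of the two sides at ωB97M-V/def2-TZVP//B3LYP-D3(BJ)/def2-SVP in the gas phase on path 1, -59.6 kcal/mol, is lower than that on path 2, -52.3 kcal/mol.

Finally the geometry's own level, where the calculation finds that the barrier in electronic energy above the separated molecules at B3LYP-D3(BJ)/def2-SVP in the gas phase on path 2, 5.5 kcal/mol, is higher than that on path 1, 4.2 kcal/mol.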